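`C[N+:9](=[CH2:8])[N-:7]C(=O)c1ccccc1.C[C:3]#[CH:5]>>C[N:9]1[CH2:8][CH:5]=[C:3](C)[N:7]1C(=O)c1ccccc1`

`C[N+:9](=[CH2:8])[N-:7]C(=O)c1ccccc1.OC[C:3]#[CH:5]>>C[N:9]1[CH2:8][CH:5]=[C:3](CO)[N:7]1C(=O)c1ccccc1`

The two reactions shown share their class: either one, taken from left to right as drawn, is a 1,3-dipolar cycloaddition of an azomethine imine to an alkyne.

One group separates the two reactions: the substituent on C3 is a methyl group in the methyl member and a hydroxymethyl group in the hydroxymethyl member. The left-hand side of each reaction holds two separate molecules. One is the same azomethine imine in both members: C8 is a methylene carbon double-bonded to N9, N9 bears a methyl group and a positive formal charge, and N7, bonded to N9, bears a benzoyl group and a negative formal charge. The other is a terminal alkyne, with a hydrogen on C5 and the varied group on C3. The right-hand side of each reaction is one molecule without formal charges, and it contains a five-membered ring running through N9, C8, C5, C3 and N7. Two bonds are new on that side in both members: C8-C5 and N7-C3. No bond is lost outright; C8-N9 drops to a single bond, and C5-C3 drops from a triple to a double bond. The varied group stands directly on C3, an atom whose bonds change, on both sides: on an alkyne carbon at the left, on a ring carbon at the right. Its carbon is bonded to C3, and in the hydroxymethyl member the oxygen is bonded to that carbon, two bonds from C3.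

Neither kind of energy has structures of its own: structures and harmonic frequencies are those of B3LYP-D3(BJ)/def2-SVP; lower means further towards the negative; at 1.0 kcal/mol or less apart, two reaction energies are too close to call; for both members the reaction energy is taken between the separate, relaxed molecules of the two sides, right-hand side less left-hand side; neither the level nor the medium changes: each number is a reaction energy at B3LYP-D3(BJ)/def2-SVP in the gas phase; each free energy is that of ideal gases at 1 atm and 298.15 K; a product that is one molecule has less free motion than the two reactants had, and only the free energy counts that loss of entropy. For the reaction energy in electronic energy the calculation returns -60.0 kcal/mol for the methyl member and -68.4 kcal/mol for the hydroxymethyl member: the hydroxymethyl member is lower in reaction energy by 8.4 kcal/mol. Taken in free energy, the reaction energy is -43.1 kcal/mol in the methyl member's case and -49.4 kcal/mol in the hydroxymethyl member's; the difference comes to 6.3 kcal/mol, and the lower value belongs to the hydroxymethyl member. The hydroxymethyl member's reaction energy less the methyl member's equals the energy of an exchange on paper, in which the hydroxymethyl member's reaction runs forwards and the methyl member's backwards. The methyl member's reaction energy shifts by +16.9 kcal/mol between electronic energy and free energy; the hydroxymethyl member's shifts by +19.0 kcal/mol; with its sign, the difference is -8.4 kcal/mol before and -6.3 kcal/mol after the change, 2.1 kcal/mol apart. In this class, where 79 pairs of 92 reactions are counted, 0.7 kcal/mol is the median size of a difference's change, 17.6 kcal/mol that of a reaction energy's shift; in eight pairs out of ten the change is 1.1 kcal/mol or less; 55 pairs can be ranked in electronic energy, and in free energy the ranking is unchanged in 54, reversed in none and lost, as too close, in 1; this pair was itself counted. In the case of one more pair from this class, carry the difference in electronic energy over unchanged; eight times out of ten the difference in free energy lies within 1.1 kcal/mol of that; the lower member stays the lower in 54 of 55 pairs that can be ranked; single reaction energies are shifted at least twice as much, 17.6 kcal/mol against 0.7 kcal/mol in the median; the 1.1 kcal/mol reflects how the differences scatter, not how accurate the harmonic treatment is. Carried over unchanged, this pair's difference would be off by 2.1 kcal/mol, outside the 1.1 kcal/mol allowed; in electronic energy as in free energy, the lower reaction energy belongs to the hydroxymethyl member.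

How often such an estimate holds was counted on some computed cases of the class; for further cases it may hold less often.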